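`CCc1cccc([C:2]#[N+:7][S-:3])c1.C[CH:6]=[CH2:8]>>CCc1cccc([C:2]2=[N:7][S:3][CH2:8][C@@H:6]2C)c1`

`CCc1cccc([C:2]#[N+:7][S-:3])c1.CO[CH:6]=[CH2:8]>>CCc1cccc([C:2]2=[N:7][S:3][CH2:8][C@@H:6]2OC)c1`

Read from left to right, both reactions drawn here are of one class: each is a 1,3-dipolar cycloaddition of a nitrile sulfide to an alkene.

The methyl member carries a methyl group on C6 of the alkene, and the methoxy member carries a methoxy group there, bound through its oxygen; nothing else in the two drawings differs. The alkene of the methyl member is propene, and that of the methoxy member is methyl vinyl ether. In each, C6 is joined by a double bond to C8, an unsubstituted methylene end. The other partner is the same molecule in both reactions: a nitrile sulfide, with C2 triply bonded to N7 and N7 bonded to S3. The drawing puts a formal positive charge on N7 and a formal negative charge on S3. C2 also bears a benzene ring with an ethyl group in the meta position, and no bond of that ring or of the ethyl group changes. Two bonds form: C2-C6 and S3-C8. No bond is drawn as breaking outright. C2-N7 becomes a double bond, and C6-C8 drops to a single bond. The changed group stands directly on C6, an atom that gains a bond. Each product holds a five-membered ring of three carbons, one nitrogen and one sulfur. Its atoms run C2, N7, S3, C8, C6 around the ring, and the drawn formal charges are gone.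

Each structure is the one optimised at B3LYP-D3(BJ)/def2-SVP, whatever the level of its energy; the kind of energy and the medium stay the same throughout: electronic energy, in the gas phase; no lower barrier is named where the two lie within 1.0 kcal/mol; the two barriers have the same kind of zero: the separated molecules.

The methyl member's barrier stands at 6.4 kcal/mol and the methoxy member's at 8.3 kcal/mol at B3LYP-D3(BJ)/def2-SVP: the methyl member has the lower barrier, by 1.9 kcal/mol.

For the methyl member the barrier at ωB97M-V/def2-TZVP is 10.8 kcal/mol, for the methoxy member it is 13.5 kcal/mol; between the two lies a gap of 2.7 kcal/mol, the methyl member being the lower.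

The barriers move by +4.4 kcal/mol for the methyl member and by +5.2 kcal/mol for the methoxy member between B3LYP-D3(BJ)/def2-SVP and ωB97M-V/def2-TZVP; the gap between the two, counted as the methoxy member's barrier less the methyl member's, changes from +1.9 kcal/mol to +2.7 kcal/mol, by 0.8 kcal/mol.

Over 522 counted pairs, made of 364 reactions of this class, a gap moves by 0.4 kcal/mol in the median where a barrier moves by 5.1 kcal/mol (sizes alone), and by 0.8 kcal/mol or less in eight pairs of ten; the order that is called at B3LYP-D3(BJ)/def2-SVP, in 284 pairs, stands at ωB97M-V/def2-TZVP in 243, is turned round in none and is too close to call in 41; the count takes in this pair too.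

When a further pair of the class is taken up, carry the gap over from B3LYP-D3(BJ)/def2-SVP to ωB97M-V/def2-TZVP unchanged and allow 0.8 kcal/mol, which covers eight cases of ten; against a gap's 0.4 kcal/mol, a barrier's own median move is 5.1 kcal/mol: twice as much or more; what is counted is what the change of level does to a pair's gap, not the error of either level.

With 0.8 kcal/mol, the move of this pair's gap lies within the allowance of 0.8 kcal/mol; the order of the two holds, with the methyl member the lower at B3LYP-D3(BJ)/def2-SVP as at ωB97M-V/def2-TZVP.

How often such an estimate holds was counted on some computed cases of the class; for further cases it may hold less often.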